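Which bonds change when this ring loses sulfur dioxide, and how high is the barrier?

Look first at what sits on the ring in the reaction as drawn, `COc1ccccc1[C:6]1=[CH:8][CH2:4][O:2][S@@:9](=O)[CH2:3]1>>COc1ccccc1[C:6]([CH:8]=[CH2:4])=[CH2:3].O=[S:9]=[O:2]`. C6 carries an aryl group: a benzene ring with a methoxy group on the carbon next to the point of attachment. C6 is also one end of the ring's carbon-carbon double bond, and C8, which bears a single hydrogen, is the other end. On its other side C6 has the methylene carbon C3, and C3 is bonded to the sulfur atom S9. C8 has a second methylene carbon beside it, C4, and C4 is bonded to the oxygen atom O2. S9 holds O2 in the ring and carries a further oxygen outside it through a sulfur-oxygen double bond. Walking round, you count six ring members: C6, C8, C4, O2, S9 and C3.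

Now read the right-hand side: the diene `[CH2:4]=[CH:8][C:6](=[CH2:3])c1ccccc1OC` and sulfur dioxide, `O=[S:9]=[O:2]`. The sulfur and its two oxygens leave as one small molecule, so two bonds must break: C3-S9 and C4-O2. That leaves a chain of four carbons, C3, C6, C8 and C4, whose two ends have parted from the sulfur and the oxygen. In that chain, C3-C6 rises to a double bond, C8-C4 rises to a double bond, and C6-C8 drops to a single bond. The one carbon-carbon double bond of the ring thus becomes the two double bonds of the diene, and the aryl group stays on C6, now an inner carbon of that diene. On the other fragment, O2-S9 rises to a double bond, which gives sulfur dioxide its second sulfur-oxygen double bond. Go round the ring and each of its six bonds appears in this list. At the saddle point the reacting atoms form a ring of six atoms, and the shape is exo.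

That leaves the height of the barrier for this step.

Each number in a solvent rests on single points at the gas-phase geometries, in electronic energy at B3LYP-D3(BJ)/def2-SVP, and is set against the gas phase; the barrier is counted from the minimum at the reactant end of the path; up to 0.5 kcal/mol counts as about the same. For this fragmentation the calculation finds a barrier of 18.9 kcal/mol in the gas phase. In acetonitrile the conductor-like model lowers the barrier by 0.3 kcal/mol and SMD raises it by 0.1 kcal/mol: both count as about the same as in the gas phase. In toluene the conductor-like model lowers the barrier by 0.1 kcal/mol and SMD raises it by 0.2 kcal/mol: both count as about the same as in the gas phase. Acetonitrile and toluene leave the barrier about where the other does, 0.2 kcal/mol apart, both in the conductor-like model. By charge is meant the IAO charge. The labelled atoms are the ring atoms as drawn, C3, C4, C6, C8, O2 and S9, and at them C3-S9 and C4-O2 break, C3-C6, C8-C4 and O2-S9 rise to double bonds, and C6-C8 drops to a single bond. The labelled atoms bear 0.24 e more charge, whatever its sign, at the transition state than at the reactant end of the path. Of every 100 steps computed alike whose labelled atoms bear over 0.10 e more charge, signs aside, at the transition state, acetonitrile in the conductor-like model lowers the barrier in 62, leaves it about the same in 21 and raises it in 17: this step is one of the 21 with about the same barrier; in SMD acetonitrile leaves this step's barrier about the same.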